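`O=c1o[cH:7][cH:6][cH:9][cH:8]1.COC(=O)[C:4](Br)=[CH2:2]`

Two bonds have to be made, C8-C2 and C7-C4, and none has to be broken outright, in the reaction as drawn: `O=c1o[cH:7][cH:6][cH:9][cH:8]1.COC(=O)[C:4](Br)=[CH2:2]>>COC(=O)[C@:4]1(Br)[C@H:7]2OC(=O)[C@H:8]([CH:9]=[CH:6]2)[CH2:2]1`. The step drawn here, read from left to right, is a Diels-Alder reaction of a 2-pyrone with an alkene. The pyrone `O=c1[cH:8][cH:9][cH:6][cH:7]o1` is a six-membered ring of five carbons and one oxygen, with a carbonyl group on a carbon next to that oxygen. C7 is the ring carbon on the other side of the ring oxygen, and C8 is the ring carbon bonded to the carbonyl carbon. In the alkene `[CH2:2]=[C:4](Br)C(=O)OC`, C2 is the methylene end, and C4 carries the bromine and the methyl ester group. On the product side stands `COC(=O)[C@@:4]1(Br)[CH2:2][C@H:8]2[CH:9]=[CH:6][C@@H:7]1OC2=O`, a bridged lactone. C2-C4 drops to a single bond, C6-C7 and C8-C9 each drop to a single bond, and C9-C6 rises to a double bond. C7 and C8 are the bridgeheads, each with one hydrogen. They are linked by the ring oxygen and the carbonyl carbon, by C6 and C9, and by C4 and C2. In the product, C4 is bonded to the bromine, the ester carbon, C2 and C7, and C2 has two hydrogens. One set of geometries, optimised at B3LYP-D3(BJ)/def2-SVP, serves both levels; electronic energies in the gas phase are used throughout; each reaction energy is taken between the separate, relaxed molecules of the two sides. This step's reaction energy is -15.5 kcal/mol at B3LYP/def2-SVP and -26.3 kcal/mol at B3LYP-D3(BJ)/def2-SVP: a shift of -10.8 kcal/mol. In this class, with 317 steps counted, shifts run from -12.2 kcal/mol to -8.8 kcal/mol in eight cases of ten, with a median of -10.4 kcal/mol; among those counted, this step lies inside that span. For a further step of this class, take 10.4 kcal/mol off its reaction energy at B3LYP/def2-SVP to estimate the one at B3LYP-D3(BJ)/def2-SVP, allowing 1.8 kcal/mol (how far the span above reaches from its median); it is the shift's spread that the margin measures: how near either level comes to the true value is another matter. This step by the rule: -15.5 kcal/mol less 10.4 kcal/mol comes to -25.9 kcal/mol, against -26.3 kcal/mol at B3LYP-D3(BJ)/def2-SVP, 0.4 kcal/mol away, inside the margin.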